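`O=[CH:5][NH:7][CH2:6][OH:4]`

The bonds of this step change in a ring of four atoms at the saddle point, C5, N7, C6 and O4, and the step as drawn is `O=[CH:5][NH:7][CH2:6][OH:4]>>[NH:7]=[CH2:6].O=[CH:5][OH:4]`. A class here gathers steps in which the same bonds change; in this step a carbon-oxygen bond forms, a carbon-nitrogen bond breaks, a carbon-oxygen bond breaks and a carbon-nitrogen single bond becomes a double bond; its fellow members are steps that start from one molecule, from two public data sets, recomputed here. For the class it counts which bonds change and which of them share an atom, nothing else in the molecule; no member has more than 10 non-hydrogen atoms. The reactant is a formamide whose nitrogen carries a hydroxymethyl group. C5 is the formyl carbon, with its doubly bonded oxygen and one hydrogen, and its single bond to N7 is the amide bond. N7 bears one hydrogen and links C5 to C6. C6 is a methylene carbon with two hydrogens, and it holds the hydroxyl oxygen O4, which bears one hydrogen. O4 and C5 are not bonded in the reactant: the chain runs from C5 through N7 and C6 to O4. The hydroxyl group changes carbons: C6-O4 breaks and C5-O4 forms. In the same step N7-C5 breaks, which divides the chain into two molecules, and C6-N7 rises to a double bond. One product is methanimine, in which C6 now bears two hydrogens and a double bond to N7, and N7 bears one hydrogen and that double bond. The other is formic acid, in which C5 now bears the hydroxyl oxygen O4 beside its doubly bonded oxygen and its hydrogen. Both barriers count from the minimum at the reactant end of the path, at B3LYP-D3(BJ)/def2-SVP in the gas phase, with geometries and harmonic frequencies of that level; in this class one molecule passes through the saddle point. The zero-point energy is the vibrational energy left at absolute zero; the saddle point's share less the starting point's is added to the electronic barrier. This step's barrier goes from 65.0 kcal/mol in electronic energy to 62.7 kcal/mol with zero-point energy: by -2.3 kcal/mol. 134 steps counted for the class: a median correction of -3.2 kcal/mol, four in five between -4.0 kcal/mol and -2.3 kcal/mol; this step's correction lies at the upper end of that range. For a further step of the class: its electronic barrier less 3.2 kcal/mol, margin 0.9 kcal/mol: enough in at least four of five counted steps. Checked on this step itself: 61.8 kcal/mol from the rule, 62.7 kcal/mol from the calculation, a distance of 0.9 kcal/mol, inside the margin.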